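Same starting structures on both paths, `c1ccc([N-:2][N+:4]#[CH:7])cc1` and `COC(=O)O[CH:8]=[CH2:9]`; what differs is the way they line up. Reading the first one: the phenyl ring sits on N2, which carries the formal negative charge, N4 carries the positive charge, and N4 is triply bonded to C7, a carbon with one hydrogen. The reacting ends of this chain are N2 and C7. Reading the second one: C8 bears the oxygen of the methyl carbonate group and one hydrogen, and C9 is the bare methylene end of the double bond. C8 is the substituted carbon, and the path names say where it gets its new bond, at nitrogen or at carbon.

Two ends meet two ends, and there are exactly two ways to pair them. The substituted carbon at nitrogen path is drawn as `c1ccc([N-:2][N+:4]#[CH:7])cc1.COC(=O)O[CH:8]=[CH2:9]>>COC(=O)O[C@@H:8]1[N:2](c2ccccc2)[N:4]=[CH:7][CH2:9]1`: C7-C9 forms and N2-C8 forms. The substituted carbon at carbon path is drawn as `c1ccc([N-:2][N+:4]#[CH:7])cc1.COC(=O)O[CH:8]=[CH2:9]>>COC(=O)O[C@@H:8]1[CH:7]=[N:4][N:2](c2ccccc2)[CH2:9]1`: C7-C8 forms and N2-C9 forms. No bond is drawn as breaking on either path. Each product has a five-membered ring made of N2, N4, C7, C8 and C9. In each product C8-C9 drops to a single bond, and C7-N4 is drawn double where it was drawn triple. The products differ in the ring neighbours of C8: N2 and C9 on one path, C7 and C9 on the other. The phenyl ring stays on N2 and the carbonate group stays on C8 throughout.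

Open questions for these notes. How far have the new bonds come at each transition state? How high is each barrier? How evenly do the two new bonds share the change? And how do the two products compare in energy?

Both transition states have the reacting atoms in a ring of five atoms. For the progress of the new bonds, bond orders are Wiberg bond orders in the IAO basis, at B3LYP-D3(BJ)/def2-SVP.

Take the substituted carbon at nitrogen path. C7-C9 has covered 27% of the way to its product bond order at the transition state of the substituted carbon at nitrogen path, and N2-C8 has covered 16% of the way to its product bond order. For the pair, the two forming bonds have made 21% of their change in bond order on average.

Now the other pairing, with the partners of C7 and N2 swapped. C7-C8 has covered 28% of the way to its product bond order at the transition state of the substituted carbon at carbon path, and N2-C9 has covered 21% of the way to its product bond order. For this pair, the two forming bonds have made 25% of their change in bond order on average.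

On to the energies. What follows is electronic energy at ωB97M-V/def2-TZVP on geometries from B3LYP-D3(BJ)/def2-SVP in the gas phase, with each barrier counted from the separated molecules, wherever nothing else is named. Setting the two paths side by side, going from the substituted carbon at nitrogen path to the substituted carbon at carbon path raises the barrier in electronic energy above the separated molecules at ωB97M-V/def2-TZVP//B3LYP-D3(BJ)/def2-SVP in the gas phase by 3.3 kcal/mol, from 3.9 kcal/mol to 7.2 kcal/mol. On those barriers, the substituted carbon at nitrogen path is favoured over the substituted carbon at carbon path, of the paths computed.

What sets the two transition states apart? Does one stand further along its path than the other? The mean share of their change in bond order that the two forming bonds have made at the transition state of the substituted carbon at nitrogen path, 21%, and that at the transition state of the substituted carbon at carbon path, 25%, are about the same. As for their place on the path, the transition state is early in both paths.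

How evenly do the two new bonds share the change on each path? The synchronicity at the transition state of the substituted carbon at nitrogen path, 0.74, is smaller than that at the transition state of the substituted carbon at carbon path, 0.87.

Now the two ring products, which differ in the neighbours of C8. The reaction energy in electronic energy between the separate, relaxed molecules of the two sides at ωB97M-V/def2-TZVP//B3LYP-D3(BJ)/def2-SVP in the gas phase on the substituted carbon at carbon path, -68.0 kcal/mol, is higher than that on the substituted carbon at nitrogen path, -73.1 kcal/mol.

One more look at the two saddle points, this time at the level of the geometries. The barrier in electronic energy above the separated molecules at B3LYP-D3(BJ)/def2-SVP in the gas phase on the substituted carbon at nitrogen path, -1.0 kcal/mol, is lower than that on the substituted carbon at carbon path, 3.8 kcal/mol.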